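Which bonds have to be made and which broken in `CCO[C@]1(C)C[C@@H:8]2[CH:6]=[CH:1][C@H:5]1[N:2]=[N:3]2>>CCO[C@]1(C)C[CH:8]=[CH:6][CH:1]=[CH:5]1.[N:3]#[N:2]`? Count with me. Two bonds break, C8-N3 and N2-C5, and no new connection has to be made between atoms that start apart. The remaining changes are changes of bond type. C8-C6 rises to a double bond, C5-C1 rises to a double bond, and C1-C6 drops to a single bond. N3-N2 starts as a double bond and ends as the triple bond of dinitrogen.

Now look at what surrounds the two breaking bonds. C5 is bonded to the ring carbon that carries the ethoxy and methyl groups, and C8 is bonded to a methylene carbon. Those two carbons stay joined to each other, and so a six-membered carbon ring remains once the nitrogen pair has left.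

As drawn, from left to right, this step is a retro-Diels-Alder loss of dinitrogen from the bicyclic adduct of an azine and an alkene.

The saddle point and the minima on both sides were optimised at B3LYP-D3(BJ)/def2-SVP in the gas phase. Every other level you meet today is a single point on those same geometries. So you have two questions. How high is the barrier? And how far does that number differ from level to level?

Barriers are counted from the reactant at its lowest located minimum; unless something else is named they are given in electronic energy, in the gas phase, at B3LYP-D3(BJ)/def2-SVP. On that footing, the step has a 7.2 kcal/mol barrier above the reactant at its lowest located minimum, in electronic energy at B3LYP-D3(BJ)/def2-SVP in the gas phase.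

Now change the level and keep the structures. The first single point brings a 9.7 kcal/mol barrier above the reactant at its lowest located minimum, in electronic energy at M06-2X/6-31G(d)//B3LYP-D3(BJ)/def2-SVP in the gas phase. A second basis set gives you a 9.5 kcal/mol barrier above the reactant at its lowest located minimum, in electronic energy at M06-2X/6-311+G(d,p)//B3LYP-D3(BJ)/def2-SVP in the gas phase. With a third basis set the calculation shows a 9.4 kcal/mol barrier above the reactant at its lowest located minimum, in electronic energy at M06-2X/def2-TZVP//B3LYP-D3(BJ)/def2-SVP in the gas phase. One other functional remains, and it comes with a 10.8 kcal/mol barrier above the reactant at its lowest located minimum, in electronic energy at ωB97X-D/def2-TZVP//B3LYP-D3(BJ)/def2-SVP in the gas phase.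

What about the two ends of the step? The loss of dinitrogen comes with a -35.9 kcal/mol reaction energy between the separate, relaxed molecules of the two sides, in electronic energy at B3LYP-D3(BJ)/def2-SVP in the gas phase. The first single point carries a -34.6 kcal/mol reaction energy between the separate, relaxed molecules of the two sides, in electronic energy at M06-2X/6-31G(d)//B3LYP-D3(BJ)/def2-SVP in the gas phase. The second basis set gives a -39.5 kcal/mol reaction energy between the separate, relaxed molecules of the two sides, in electronic energy at M06-2X/6-311+G(d,p)//B3LYP-D3(BJ)/def2-SVP in the gas phase. The third brings a -41.1 kcal/mol reaction energy between the separate, relaxed molecules of the two sides, in electronic energy at M06-2X/def2-TZVP//B3LYP-D3(BJ)/def2-SVP in the gas phase. For the other functional you read a -39.8 kcal/mol reaction energy between the separate, relaxed molecules of the two sides, in electronic energy at ωB97X-D/def2-TZVP//B3LYP-D3(BJ)/def2-SVP in the gas phase.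

Now set each barrier against the level of the geometry, in the same order. Begin with the basis set you met first: going from B3LYP-D3(BJ)/def2-SVP to M06-2X/6-31G(d)//B3LYP-D3(BJ)/def2-SVP, in electronic energy in the gas phase, raises the barrier, counted from the reactant at its lowest located minimum, by 2.5 kcal/mol. Take the second one: going from B3LYP-D3(BJ)/def2-SVP to M06-2X/6-311+G(d,p)//B3LYP-D3(BJ)/def2-SVP, in electronic energy in the gas phase, raises the barrier, counted from the reactant at its lowest located minimum, by 2.3 kcal/mol. On to the third: going from B3LYP-D3(BJ)/def2-SVP to M06-2X/def2-TZVP//B3LYP-D3(BJ)/def2-SVP, in electronic energy in the gas phase, raises the barrier, counted from the reactant at its lowest located minimum, by 2.2 kcal/mol. For the other functional, going from B3LYP-D3(BJ)/def2-SVP to ωB97X-D/def2-TZVP//B3LYP-D3(BJ)/def2-SVP, in electronic energy in the gas phase, raises the barrier, counted from the reactant at its lowest located minimum, by 3.6 kcal/mol.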